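`c1ccc([C:7]([CH:2]=[C:3]=[O:9])=[O:10])cc1.CC(C)[CH:8]=[O:1]>>CC(C)[C@@H:8]1[O:10][C:7](c2ccccc2)=[CH:2][C:3](=[O:9])[O:1]1`

`Cl[C:7]([CH:2]=[C:3]=[O:9])=[O:10].CC(C)[CH:8]=[O:1]>>CC(C)[C@H:8]1[O:10][C:7](Cl)=[CH:2][C:3](=[O:9])[O:1]1`

The two reactions shown share their class: either one, taken from left to right as drawn, is a [4+2] cycloaddition of an alpha-oxoketene with a carbonyl compound to a 1,3-dioxin-4-one.

The single change between the two structures is the group on C7: a phenyl ring in the phenyl member, a chlorine atom in the chloro member. On the left-hand side of each reaction stand two molecules. One is the alpha-oxoketene, a chain in which C7 carries the changed group, a double bond to O10 and a single bond to C2, while C2 is doubly bonded to C3 and C3 is doubly bonded to O9. The other is the carbonyl compound, an aldehyde whose carbon C8 is doubly bonded to O1 and carries an isopropyl group. On the right-hand side stands one molecule, a six-membered ring containing two oxygen atoms. Its ring atoms, in sequence, are O10, C7, C2, C3, O1 and C8. Two bonds are present there that the left-hand side lacks: O10-C8 and C3-O1, each a new bond between the two molecules. O10-C7, C2-C3 and C8-O1 each drops to a single bond, and C7-C2 rises to a double bond. In both members the changed group stands on C7 on each side, an atom whose bonds change. On the left-hand side C7 belongs to the alpha-oxoketene; on the right-hand side it is a ring atom flanked by C2 and O10, and O10 carries the new bond to C8.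

What is compared throughout is the reaction energy at B3LYP-D3(BJ)/def2-SVP in the gas phase; the four numbers rest on the structures optimised at B3LYP-D3(BJ)/def2-SVP, on which the harmonic frequencies are computed at the same level; two reaction energies within 1.0 kcal/mol of each other are too close to call; otherwise the more negative one is named as the lower; right-hand side less left-hand side, taken between the separate, relaxed molecules of the two sides: that is either member's reaction energy; each free energy is that of ideal gases at 1 atm and 298.15 K; a product that is one molecule has less free motion than the two reactants had, and only the free energy counts that loss of entropy. The reaction energies in electronic energy are -34.7 kcal/mol (the phenyl member) and -22.7 kcal/mol (the chloro member); the two differ by 12.0 kcal/mol, with the phenyl member the lower. In free energy the reaction energy of the phenyl member is -14.7 kcal/mol and that of the chloro member -3.3 kcal/mol; the phenyl member's reaction energy is the lower of the two, by 11.4 kcal/mol. The difference, the chloro member's reaction energy less the phenyl member's, is what a formal exchange would cost or give: the chloro member's reaction forwards together with the phenyl member's backwards. The step from electronic energy to free energy changes the reaction energy of the phenyl member by +20.0 kcal/mol and that of the chloro member by +19.4 kcal/mol; with its sign, the difference is +12.0 kcal/mol before and +11.4 kcal/mol after the change, 0.6 kcal/mol apart. For 824 pairs from 468 reactions of the class, this change of the kind of energy shifts a reaction energy by 19.7 kcal/mol and the difference within a pair by 0.4 kcal/mol, median sizes; in eight pairs out of ten the difference changes by at most 0.8 kcal/mol; of 551 pairs with a lower member in electronic energy, that member is still the lower in free energy in 498, the other one in 3, and the call is too close in 50; this pair is part of that count. Given a further pair from this class, take the difference in free energy to be its value in electronic energy: within 0.8 kcal/mol of that value eight times out of ten; in 498 of the 551 ranked pairs the lower member stays the same; one reaction energy alone shifts by 19.7 kcal/mol in the median, at least double the 0.4 kcal/mol of a difference; agreement between the two settings is counted; the accuracy of the harmonic treatment is a separate matter. Held against that rule, this pair's difference changes by 0.6 kcal/mol, within the rule's 0.8 kcal/mol; and the phenyl member keeps the lower reaction energy from electronic energy to free energy.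

How often such an estimate holds was counted on some computed cases of the class; for further cases it may hold less often.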